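`CC(=O)[C:5](=[O:3])[C:9](C)([OH:4])[CH3:1]`

Let us write down what has to change. C1-C5 forms and O3-H4 forms; C9-C1 breaks and O4-H4 breaks. We start from `CC(=O)[C:5](=[O:3])[C:9](C)([OH:4])[CH3:1]` and we end at `CC(=O)[C:5]([OH:3])([CH3:1])[C:9](C)=[O:4]`.

Now we read the drawing. C9 carries two methyl groups and the hydroxyl oxygen O4, and it is bonded to the carbonyl carbon C5. One methyl group, C1, leaves C9 and goes to the neighbouring carbon C5. The hydrogen H4 leaves O4 and goes to O3. In the drawn structures C9-O4 rises to a double bond, and C5-O3 drops to a single bond. So the alcohol carbon and the ketone carbon swap their roles, and the acetyl group on C5 keeps its place throughout. At the saddle point the reacting atoms form a ring of six atoms.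

We need an energy for this step, and we fix the convention once: the level is B3LYP-D3(BJ)/def2-SVP in the gas phase and the energies are given in electronic energy, unless something else is named; a barrier is counted from the minimum at the reactant end of the path. The saddle point and the minima on both sides of it come from optimisation there, and every other level is a single point on those geometries.

Here are our questions. How high is the climb at the geometry's own level? What does each of the other levels give for it? What do they give for the reaction energy? By how much does the barrier move from level to level?

We take the barriers in turn: with the saddle point and the minima on both sides kept as optimised at B3LYP-D3(BJ)/def2-SVP, the barrier in electronic energy above the minimum at the reactant end of the path in the gas phase comes to 39.0 kcal/mol at B3LYP-D3(BJ)/def2-SVP, 39.3 kcal/mol at B3LYP/def2-SVP, 41.3 kcal/mol at M06-2X/def2-TZVP and 41.4 kcal/mol at ωB97M-V/def2-TZVP.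

Next come the reaction energies. At the geometry's own level the calculation gives a -7.1 kcal/mol reaction energy in electronic energy between the minima at the two ends of the path at B3LYP-D3(BJ)/def2-SVP in the gas phase. Leaving the dispersion term out, we get a -6.6 kcal/mol reaction energy in electronic energy between the minima at the two ends of the path at B3LYP/def2-SVP//B3LYP-D3(BJ)/def2-SVP in the gas phase. Then the calculation gives a -6.8 kcal/mol reaction energy in electronic energy between the minima at the two ends of the path at M06-2X/def2-TZVP//B3LYP-D3(BJ)/def2-SVP in the gas phase. The fourth value is a -6.7 kcal/mol reaction energy in electronic energy between the minima at the two ends of the path at ωB97M-V/def2-TZVP//B3LYP-D3(BJ)/def2-SVP in the gas phase.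

Now we turn to the shifts, in the same order of levels. As for the dispersion term, at B3LYP-D3(BJ)/def2-SVP, in electronic energy, the D3(BJ) dispersion term moves the barrier, counted from the minimum at the reactant end of the path, by 0.3 kcal/mol, which counts as about the same. Set against B3LYP-D3(BJ)/def2-SVP, M06-2X/def2-TZVP//B3LYP-D3(BJ)/def2-SVP raises the barrier, counted from the minimum at the reactant end of the path, by 2.2 kcal/mol, both in electronic energy in the gas phase. Set against B3LYP-D3(BJ)/def2-SVP, ωB97M-V/def2-TZVP//B3LYP-D3(BJ)/def2-SVP raises the barrier, counted from the minimum at the reactant end of the path, by 2.3 kcal/mol, both in electronic energy in the gas phase.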